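Let us start with what stands on the board. The imine `C[C:2](C)=[NH:1]` carries two methyl groups on C2, and its nitrogen N1 bears one hydrogen. The amide `C[C:3](N)=[O:5]` carries a methyl group and an amino group on C3, and O5 is the oxygen doubly bonded to C3. The product `C[C:2]1(C)[NH:1][C:3](C)(N)[O:5]1` is a ring of four atoms, N1, C2, O5 and C3. So two new bonds are needed: C3-N1 forms and O5-C2 forms. The two double bonds are drawn as single bonds in the ring: C3-O5 drops to a single bond, and C2-N1 drops to a single bond. The reacting atoms at the transition state make up a ring of four atoms as well.

What would one say from the drawing alone? The forecaster reasoned that a direct union of two double bonds in so small a ring should be electronically awkward. It expected the lone pair on N1 to reach for C3 at the start, and it expected O5 to swing onto C2 only once charge had built up on the two open ends. The path should therefore run in two stages, with no minimum expected in between. The forecaster thought that the amino group on C3 makes this carbon a poor partner for attack, so the barrier should be high. The forecaster argued that the product gives up the delocalisation of both partners (a mistake, since only the amide is conjugated), so the transition state should lie late.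

Now we walk the path, and we need two conventions for that. On the energies: unless something else is named, an energy here is an electronic energy at B3LYP-D3(BJ)/def2-SVP in the gas phase, and a barrier is counted from the complex of the two partners. On the bonds: bond orders are Wiberg bond orders in the IAO basis.

We go straight to the top and look at both new contacts across the ring: at 46% of the stretch of the path in which the bonds change the electronic energy at B3LYP-D3(BJ)/def2-SVP in the gas phase is 54.3 kcal/mol above the complex of the two partners, with C3-N1 at 1.98 Å (bond order 0.38), O5-C2 at 1.84 Å (0.41). How do the two contacts compare there? In the calculation O5-C2 and C3-N1 are about equally far along at the transition state. On the position of the top: the blind forecast that the transition state would be late does not hold: judged by how far the bond changes have come, the transition state is central.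

The height of that top is the next thing to write down. The calculation gives a barrier of 54.3 kcal/mol in electronic energy above the complex of the two partners at B3LYP-D3(BJ)/def2-SVP in the gas phase. Beside it we put the single-point value on the same geometry, a barrier of 52.9 kcal/mol in electronic energy above the complex of the two partners at ωB97M-V/def2-TZVP//B3LYP-D3(BJ)/def2-SVP in the gas phase. On the height: the blind forecast of 40.0 kcal/mol for the barrier in electronic energy above the complex of the two partners at B3LYP-D3(BJ)/def2-SVP in the gas phase came out 14.3 kcal/mol too low.

Next we go to the product end and look at the same two bonds of the ring: at 98% of the stretch of the path in which the bonds change the electronic energy at B3LYP-D3(BJ)/def2-SVP in the gas phase is 26.4 kcal/mol above the complex of the two partners, with C3-N1 at 1.60 Å (bond order 0.86), O5-C2 at 1.50 Å (0.87).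

Two questions are left on the board. On the sequence of the two new bonds: the blind forecast that C3-N1 would change before O5-C2 along the path stays open: the calculation does not settle it. On the shape of the path: the forecast that the path would run in two stages does not hold: along the path the bonds change in one stage.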